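In `O=[N+]([O-])c1ccc([C:3]([O:8][CH2:5][CH:9]=[CH2:4])=[S:2])cc1>>O=[N+]([O-])c1ccc([C:3](=[O:8])[S:2][CH2:4][CH:9]=[CH2:5])cc1` you have to make S2-C4 and break O8-C5. The step drawn here, read from left to right, is a concerted [3,3] rearrangement of an O-allylic thiono compound to the S-allylic thiolo compound.

What do you start from? The reactant is built round C3, a carbon with three neighbours: S2 by a double bond, O8 by a single bond, and a benzene ring. That ring carries a nitro group on the carbon opposite C3. O8 bears the allyl group: a methylene carbon, C5, joined to C9, a carbon with one hydrogen, and C9 stands in a double bond to C4, the terminal methylene carbon.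

How do S2 and C4 stand to each other in the drawing? Walk from S2 through C3, O8, C5 and C9 to C4: that is a chain of six atoms, with the sulfur at one end and the alkene terminus at the other. At the saddle point the reacting atoms form a ring of six atoms, and its shape is a boat.

What has to change besides the two bonds you began with? On the side of C3, C3-O8 rises to a double bond and S2-C3 drops to a single bond. On the allyl side, C5-C9 rises to a double bond and C9-C4 drops to a single bond. What is new in the product? Sulfur now carries the allyl group through C4, C5 is the new terminal methylene carbon of the double bond, and O8 is a carbonyl oxygen on C3.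

Counted from the reactant at its lowest located minimum: electronic energies, gas phase, geometries from B3LYP-D3(BJ)/def2-SVP throughout. From B3LYP-D3(BJ)/def2-SVP to B3LYP-D3(BJ)/def2-TZVP this step's barrier goes from 27.0 kcal/mol to 25.3 kcal/mol: by -1.7 kcal/mol. Eight of ten of the 201 steps of its class computed alike show a move between -2.1 kcal/mol and -0.8 kcal/mol, with a median of -1.4 kcal/mol: this step lies inside that span. The barrier at B3LYP-D3(BJ)/def2-TZVP of a next step computed alike is estimated by its barrier at B3LYP-D3(BJ)/def2-SVP with the class's median added, give or take 0.7 kcal/mol: the sum lay that near in eight of ten or more of the steps counted. If nothing is added, this step's barrier at B3LYP-D3(BJ)/def2-SVP is 1.7 kcal/mol off the one at B3LYP-D3(BJ)/def2-TZVP; the class's median added gives a sum of 25.6 kcal/mol, 0.3 kcal/mol away: within the allowance. This step is one of the 201 steps counted.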